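`Fc1ccccc1/[N:5]=[CH:9]/[O:3][c:1]1ccccc1>>Fc1ccccc1[N:5]([CH:9]=[O:3])[c:1]1ccccc1`

`c1cc[c:1]([O:3]/[CH:9]=[N:5]/C2OCCO2)cc1>>c1cc[c:1]([N:5](C2OCCO2)[CH:9]=[O:3])cc1`

Each of the two reactions drawn here, read from left to right, is a Chapman rearrangement.

The reacting core is common to the 2-fluorophenyl member and the 1,3-dioxolan-2-yl member. In each reactant, a phenyl ring is bonded through its carbon C1 to the oxygen O3. O3 is bonded to C9, which carries one hydrogen and is double-bonded to the nitrogen N5, making each reactant a phenyl imidate of formic acid. In both reactions, the new bond C1-N5 forms and C1-O3 breaks, so that the phenyl ring passes from oxygen to nitrogen. In the same step, C9-N5 drops to a single bond and O3-C9 rises to a double bond. The one group that is changed stands on N5, an atom that gains a bond. In the 2-fluorophenyl member, N5 is bonded directly to a ring carbon of the 2-fluorophenyl group, and the fluorine stands on the neighbouring ring carbon. The 1,3-dioxolan-2-yl group is a five-membered ring of three carbons and two oxygens. In the 1,3-dioxolan-2-yl member, N5 is bonded to the ring carbon that lies between the two ring oxygens. Each product is a formamide: its nitrogen N5 bears the formyl carbon C9, the phenyl ring and the group that differs between the members.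

At 1.0 kcal/mol or less a gap counts as too close to call; the two barriers have the same kind of zero: the reactant at its lowest located minimum; both levels use one set of geometries, optimised at B3LYP-D3(BJ)/def2-SVP; electronic energy and the gas phase apply to every barrier here. The 2-fluorophenyl member's barrier stands at 43.1 kcal/mol and the 1,3-dioxolan-2-yl member's at 44.8 kcal/mol at B3LYP-D3(BJ)/def2-SVP; the gap is 1.7 kcal/mol, and the lower barrier is the 2-fluorophenyl member's. The barriers at B3LYP-D3(BJ)/def2-TZVP are 42.1 kcal/mol for the 2-fluorophenyl member and 42.8 kcal/mol for the 1,3-dioxolan-2-yl member; at 0.7 kcal/mol apart the two are too close to call. The change from B3LYP-D3(BJ)/def2-SVP to B3LYP-D3(BJ)/def2-TZVP moves the 2-fluorophenyl member's barrier by -1.0 kcal/mol and the 1,3-dioxolan-2-yl member's by -2.0 kcal/mol; the gap, the 1,3-dioxolan-2-yl member's barrier less the 2-fluorophenyl member's, goes from +1.7 kcal/mol to +0.7 kcal/mol: a move of 1.0 kcal/mol. For the 178 pairs counted in this class, which 132 reactions make up, the same change of level moves a barrier by 0.6 kcal/mol in the median and a pair's gap by 0.3 kcal/mol, sizes without sign; eight of ten gaps move by 0.7 kcal/mol or less; 99 of the pairs have a gap that is called at B3LYP-D3(BJ)/def2-SVP: at B3LYP-D3(BJ)/def2-TZVP the order is kept in 83 of these, turned round in none and too close to call in 16; this pair is among those counted. Where a further pair of the class comes in, the gap at B3LYP-D3(BJ)/def2-SVP stands for the gap at B3LYP-D3(BJ)/def2-TZVP, give or take 0.7 kcal/mol in eight cases of ten; the barriers themselves move at least twice as far: 0.6 kcal/mol in the median against 0.3 kcal/mol; what is counted is what the change of level does to a pair's gap, not the error of either level. The gap of this pair moves by 1.0 kcal/mol, which lies beyond the 0.7 kcal/mol that covers eight cases of ten; the pair's order, called at B3LYP-D3(BJ)/def2-SVP, comes too close to call at B3LYP-D3(BJ)/def2-TZVP.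

How often such an estimate holds was counted on some computed cases of the class; for further cases it may hold less often.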